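Two methoxy groups, an acetoxymethyl side chain and a ring carbonyl sit on the reacting atoms of this step: `CO[C:4]1=[C:3](OC)[C@@H:7](COC(C)=O)[C:6]1=O>>CO[C:4](/[C:3](OC)=[CH:7]\COC(C)=O)=[C:6]=O`. As drawn, from left to right, this step is an electrocyclic ring opening of a cyclobutenone to a vinylketene.

What is the reactant? It is a ring of four carbons. C4 is bonded to C3 and C6, and C7 is bonded to C3 and C6. The ring holds one carbon-carbon double bond, C4-C3, and each end of that bond carries a methoxy group through its oxygen. C6 is the ring carbonyl carbon, set between C4 and C7.

What sits at C7? This is the one saturated carbon of the ring. It bears a hydrogen and a methylene group, and that methylene leads through oxygen to an acetate ester. C7 is a stereocentre as drawn.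

Which bonds change? One bond breaks: C6-C7, the ring bond between the carbonyl carbon and the saturated carbon, and the ring opens there. C6-C4 rises to a double bond. C3-C7 rises to a double bond. C4-C3 drops to a single bond. The two methoxy groups and the acetate ester stay as they are drawn in the reactant.

What is new in the product? An open chain replaces the ring, and it has two new double bonds. C6 now bears its oxygen and C4 alone, as the central carbon of a ketene unit. C7 now bears one hydrogen and the side chain on a doubly bonded carbon, and its stereocentre is gone. As drawn, C4 and the side-chain methylene stand cis across C3-C7.

Gas phase, electronic energies, barriers from the reactant at its lowest located minimum; the geometries come from B3LYP-D3(BJ)/def2-SVP. -0.2 kcal/mol: by so much this step's barrier moves from M06-2X/def2-TZVP, 29.6 kcal/mol, to ωB97M-V/def2-TZVP, 29.4 kcal/mol. That move has a median of +0.8 kcal/mol in its class (578 steps computed alike) and runs from +0.4 kcal/mol to +1.2 kcal/mol in eight of ten: this step lies under the lower end of that span. What to allow for on a next step of this class computed alike: 0.4 kcal/mol around the barrier at M06-2X/def2-TZVP with the class's median added, as in eight of ten or more of these steps. This step's own sum, 30.4 kcal/mol, misses its barrier at ωB97M-V/def2-TZVP by 1.0 kcal/mol: more than the allowance.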